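Look at what sits on the reacting atoms in this drawing: `COC(=O)[C@:5]12[CH:1]=[CH:7][C@H:2]([CH2:9][CH2:8]1)[C:3](C#N)=[C:11]2C#N>>COC(=O)[c:5]1[cH:1][cH:7][cH:2][c:3](C#N)[c:11]1C#N.[CH2:9]=[CH2:8]`. The step drawn here, read from left to right, is a retro-Diels-Alder loss of an alkene from a bicyclooctadiene to an arene.

What do you find on the left? The molecule `COC(=O)[C@:5]12[CH:1]=[CH:7][C@H:2]([CH2:9][CH2:8]1)[C:3](C#N)=[C:11]2C#N` is a bicycle of eight ring carbons: the bridgeheads C5 and C2 are joined by three bridges of two carbons each. C5 bears the methyl ester group, attached through its carbonyl carbon, and C2 bears one hydrogen. In one bridge, C1-C7 is a double bond with a hydrogen on each carbon. In the second bridge, C3-C11 is also a double bond, and each of its carbons bears a cyano group: C11 stands next to C5, and C3 stands next to C2. The third bridge is a pair of methylene carbons, with C8 on C5 and C9 on C2.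

Which bonds must change? Two single bonds break, C5-C8 and C2-C9, and these are the two links that hold the methylene bridge to the bridgeheads. C9-C8 rises to a double bond, and that bridge leaves as ethene, `C=C`. And the six carbons left behind? C5-C1, C5-C11, C7-C2 and C2-C3 gain double-bond character, while C1-C7 and C3-C11, the two drawn double bonds, become bonds of the new benzene ring. That ring is the arene `COC(=O)[c:5]1[cH:1][cH:7][cH:2][c:3](C#N)[c:11]1C#N`, where C5 bears the ester group, C3 and C11 bear the two neighbouring cyano groups, and C1, C7 and C2 bear one hydrogen each.

Electronic energies in the gas phase, barriers from the reactant at its lowest located minimum; both levels on geometries from B3LYP-D3(BJ)/def2-SVP. +3.2 kcal/mol: by so much this step's barrier moves from M06-2X/def2-TZVP, 32.4 kcal/mol, to ωB97M-V/def2-TZVP, 35.6 kcal/mol. Its class, 111 steps computed alike, has a median of +3.2 kcal/mol for that change, with eight of ten from +2.9 kcal/mol to +3.6 kcal/mol: this step lies inside that span. Add the class's median to a barrier at M06-2X/def2-TZVP: in eight of ten or more of these steps the sum lay within 0.4 kcal/mol of the barrier at ωB97M-V/def2-TZVP; on a next step of the class allow for as much. For this step the sum is 35.6 kcal/mol and the barrier at ωB97M-V/def2-TZVP 35.6 kcal/mol: 0.0 kcal/mol apart, within the allowance; taken as it is, the barrier at M06-2X/def2-TZVP misses that at ωB97M-V/def2-TZVP by 3.2 kcal/mol; this step is one of the 111 steps counted.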